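Methylthio member: `CCC[C:4]#[N+:6][S-:5].CS[C:3](C)=[CH2:8]>>CCC[C:4]1=[N:6][S:5][CH2:8][C@@:3]1(C)SC`

Methyl member: `CCC[C:4]#[N+:6][S-:5].C[C:3](C)=[CH2:8]>>CCC[C:4]1=[N:6][S:5][CH2:8][C:3]1(C)C`

Each of the two reactions drawn here, read from left to right, is a 1,3-dipolar cycloaddition of a nitrile sulfide to an alkene.

One swap separates the two: C3 carries a methylthio group in the methylthio member and a second methyl group in the methyl member. Everything else in the drawings is identical. Note to self: the varied group sits directly on a reacting atom, with C3 as one end of the new C4-C3 bond. The sulfur of the methylthio group is a separate atom from S5 and keeps its bonds to C3 and to its own methyl.

The nitrile sulfide in both: a propyl group on C4, C4 triple-bonded to N6, N6 bonded to S5, formal plus on N6, formal minus on S5. The alkene in both: C8 is a methylene end, double-bonded to C3, and C3 bears one methyl group besides the varied group.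

Two bonds form in each member: C4-C3 and S5-C8. No bond breaks as drawn. C3-C8, double in the alkene, is single in the product; C4-N6, triple in the nitrile sulfide, is double in the product. Each product is a five-membered ring of C4, N6, S5, C8 and C3, with the propyl group on C4. On C3 it carries one methyl group plus the varied group. C3 is a stereocentre in the methylthio member's product, drawn as one configuration.

Each structure is the one optimised in the gas phase, with the solvent model added by a single-point calculation; a gap is called only where it is larger than 1.0 kcal/mol; the zero of both barriers is the separated molecules; the numbers compared are electronic energies at B3LYP-D3(BJ)/def2-SVP. The methylthio member's barrier stands at 5.3 kcal/mol and the methyl member's at 8.7 kcal/mol in the gas phase; the methylthio member's is the lower by 3.4 kcal/mol. The barriers in a conductor-like polarizable continuum model of acetonitrile are 10.0 kcal/mol for the methylthio member and 12.2 kcal/mol for the methyl member, a gap of 2.2 kcal/mol with the methylthio member as the lower. From the gas phase to the conductor-like model of acetonitrile the methylthio member's barrier moves by +4.7 kcal/mol and the methyl member's by +3.5 kcal/mol; the gap between the two, counted as the methyl member's barrier less the methylthio member's, changes from +3.4 kcal/mol to +2.2 kcal/mol, by 1.2 kcal/mol. Among 522 counted pairs that 364 reactions of the class form, a single barrier moves by a median of 2.9 kcal/mol, the gap of a pair by a median of 0.6 kcal/mol, signs left aside; eight of ten gaps stay within 1.2 kcal/mol; counted over the 284 pairs whose gap is called in the gas phase: the same order in the conductor-like model of acetonitrile in 235, the other order in 1, too close to call in 48; this pair is among those counted. For a further pair of this class, the gap in the conductor-like model of acetonitrile is estimated as the gap in the gas phase, plus or minus 1.2 kcal/mol in eight cases of ten; a single barrier is another matter: its median move, 2.9 kcal/mol, is at least twice the gap's, 0.6 kcal/mol; these numbers leave aside how near the continuum model comes to the truth. This pair's own move of the gap, 1.2 kcal/mol, lies within the 1.2 kcal/mol that covers eight cases of ten; the methylthio member has the lower barrier in the gas phase and in the conductor-like model of acetonitrile alike: the order holds.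

How often such an estimate holds was counted on some computed cases of the class; for further cases it may hold less often.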